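The bonds to be made in `COC(=O)C[C:8]#[N+:6][S-:9].CS[CH:1]=[CH2:2]>>COC(=O)C[C:8]1=[N:6][S:9][CH2:2][C@@H:1]1SC` are C8-C1 and S9-C2. The step drawn here, read from left to right, is a 1,3-dipolar cycloaddition of a nitrile sulfide to an alkene. The left side holds two molecules. In the nitrile sulfide, C8 is triple-bonded to N6, which carries a formal positive charge, and N6 is bonded to the terminal atom S9, which carries a formal negative charge. C8 also bears a methylene group, and this group links it to a methyl ester. The alkene is methyl vinyl sulfide: C1 and C2 share the double bond, C1 bears one hydrogen and a methylthio group, and C2 is a methylene end. The right side holds one neutral molecule, a five-membered ring with one nitrogen atom and one sulfur atom. C8-C1 is a new carbon-carbon bond, and S9-C2 is a new carbon-sulfur bond. No connection between two atoms is lost outright. C1-C2 drops to a single bond, and C8-N6 is drawn as a double bond in the ring. C1 is a stereocentre in the product, drawn as one configuration, with C8, C2, the methylthio group and a hydrogen as its four substituents. All energies are electronic energies in the gas phase; each reaction energy is taken between the separate, relaxed molecules of the two sides; the geometries come from B3LYP-D3(BJ)/def2-SVP and stay the same at both levels. This step's reaction energy reads -38.5 kcal/mol at B3LYP/def2-SVP and -48.6 kcal/mol at B3LYP-D3(BJ)/def2-SVP: a shift of -10.1 kcal/mol. Over 792 counted steps of this class, the shift has its median at -10.1 kcal/mol; -11.9 kcal/mol to -8.1 kcal/mol holds eight of ten; among those counted, this step lies inside that span. For a further step in this class, take 10.1 kcal/mol off the value at B3LYP/def2-SVP, and the result estimates its reaction energy at B3LYP-D3(BJ)/def2-SVP, allowing 2.0 kcal/mol, that span's farthest reach from its median; what the margin covers is the shift's spread among the counted steps, not the error of either level. On this step -38.5 kcal/mol less 10.1 kcal/mol gives -48.6 kcal/mol, which is the value computed at B3LYP-D3(BJ)/def2-SVP to the tenth.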